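The forecaster could see the two drawn structures, the list of bonds that change, the level of theory and the medium; it could see no energy, no length and no bond order from the calculation. The case is the single step `[H]/[O+:9]=[C-:4]\[C:5](C)(OO)[C:7](=C)O>>C=[C:7](O)/[C:4]([OH:9])=[C:5](\C)OO`. In the reactant `[H]/[O+:9]=[C-:4]\[C:5](C)(OO)[C:7](=C)O`, C4 is drawn with a formal negative charge next to a positively charged O9 that bears a hydrogen. C4 is bonded to C5, a carbon with four substituents: C4 itself, a methyl group, a hydroperoxy group and C7. C7 in turn carries a hydroxy group and a terminal methylene end. On the way to the product `C=[C:7](O)/[C:4]([OH:9])=[C:5](\C)OO`, C4-C7 forms and C5-C7 breaks, so C7 moves from one neighbour to the other. C4-C5 rises to a double bond, and C4-O9 drops to a single bond. The three atoms C4, C5 and C7 make up the ring of the transition state.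

The forecaster reasoned that the reactant should be read as a singlet hydroxycarbene at C4, with the lone pair on O9 feeding the empty orbital on carbon. It thought that this donation would slow the rearrangement. The forecaster argued that the migrating carbon, being part of an enol, would be rich in electrons (a mistake, since this enol's electron-rich carbon is the terminal methylene) and could bridge C5 and C4 while its old bond was still largely in place. In the forecaster's view the methyl and hydroperoxy groups on C5 would steady any positive character arising there. The forecaster concluded that these features would offset the stabilisation of the carbene by its hydroxy group. It also expected the step to release a good deal of energy, since a carbene would be consumed and a substituted alkene would be made. From the two arguments it expected a barrier on the easy side and an early transition state. The forecaster pictured a bridged, unsymmetrical geometry, in which the breaking bond would be stretched only somewhat and the new contact would still be long.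

The geometry comes before the energies. According to the calculation, the path runs in one stage. For reference, the optimised minima have C5-C7 at 1.53 Å at the reactant end of the path and C4-C7 at 1.48 Å at the product end of the path. The saddle point located between them shows 1.81 Å for C4-C7 and 1.75 Å for C5-C7 at the transition state. How far the bonding has shifted at that point is a separate question from the distances, and it needs a definition: by bond order is meant the Wiberg bond order in the IAO basis, by charge the IAO charge, at B3LYP-D3(BJ)/def2-SVP. On that measure the calculation gives a bond order of 0.53 for C4-C7 at the transition state and a bond order of 0.57 for C5-C7. The two bonds that only change their order show a bond order of 1.17 for C4-O9 and a bond order of 1.22 for C4-C5. As an overall measure, on average the two forming and breaking bonds stand at 45% of their change in bond order. The charges speak to the positive character that was discussed for C5: the calculation gives a charge of 0.15 e on C5 at the reactant end of the path and a charge of 0.22 e on C5 at the transition state.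

For the energies a convention is needed: the level is M06-2X/def2-TZVP//B3LYP-D3(BJ)/def2-SVP in the gas phase and the energies are given in electronic energy, unless something else is named; a barrier is counted from the minimum at the reactant end of the path. The calculation gives a barrier of 27.8 kcal/mol in electronic energy above the minimum at the reactant end of the path at M06-2X/def2-TZVP//B3LYP-D3(BJ)/def2-SVP in the gas phase. For the step as a whole it gives a reaction energy of -39.7 kcal/mol in electronic energy between the minima at the two ends of the path at M06-2X/def2-TZVP//B3LYP-D3(BJ)/def2-SVP in the gas phase.

The verdicts can now be taken item by item. On the height of the barrier, the blind forecast of 15.0 kcal/mol for the barrier in electronic energy above the minimum at the reactant end of the path at M06-2X/def2-TZVP//B3LYP-D3(BJ)/def2-SVP in the gas phase came out 12.8 kcal/mol too low. On the forming bond, the blind forecast of 2.08 Å for C4-C7 at the transition state came out 0.27 Å too long. On the breaking bond, the forecast of 1.78 Å for C5-C7 came out 0.03 Å too long, which counts as a hit. On the position of the saddle point along the path, the blind forecast that the transition state would be early does not hold: the saddle point is central.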